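Let us put the step on the board: `FC(F)[CH2:3][OH:1].CC(C)C[C:9](C(F)(F)F)=[O:8]>>FC(F)[CH:3]=[O:1].CC(C)C[C@H:9](C(F)(F)F)[OH:8]`.

Two bonds have to form, H3-C9 and H1-O8, and two have to break, H3-C3 and O1-H1. We watch H3 leave C3 and land on C9, and we watch H1 leave O1 and land on O8. C3-O1 rises to a double bond, and C9-O8 drops to a single bond. C3 carries a difluoromethyl group, and C9 carries a trifluoromethyl group and a branched chain of four carbons. As drawn, from left to right, this step is an uncatalysed transfer of two hydrogens from an alcohol to a carbonyl group.

We take the saddle point of this step and the minima on both sides as optimised at B3LYP-D3(BJ)/def2-SVP, the geometry's own level. At B3LYP/6-31G(d) and at ωB97X-D/6-311+G(d,p) we have single points on those same structures. How far does the barrier of this one saddle point differ from level to level? Which way does each single point take it, and by how many kilocalories?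

Let us fix our convention before we write any energy. The setting, unless another is named: electronic energy, B3LYP-D3(BJ)/def2-SVP, the gas phase, with a barrier measured from the separated molecules.

We start with the shifts. Going from B3LYP-D3(BJ)/def2-SVP to B3LYP/6-31G(d)//B3LYP-D3(BJ)/def2-SVP, in electronic energy in the gas phase, raises the barrier, counted from the separated molecules, by 8.9 kcal/mol. Then we turn to the other single point, and going from B3LYP-D3(BJ)/def2-SVP to ωB97X-D/6-311+G(d,p)//B3LYP-D3(BJ)/def2-SVP, in electronic energy in the gas phase, raises the barrier, counted from the separated molecules, by 9.8 kcal/mol.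

With both shifts on the board, we come to the barriers themselves, and the barrier in electronic energy above the separated molecules in the gas phase, always with the saddle point and the minima on both sides as optimised at B3LYP-D3(BJ)/def2-SVP, comes to 22.1 kcal/mol at B3LYP-D3(BJ)/def2-SVP, 31.0 kcal/mol at B3LYP/6-31G(d) and 31.9 kcal/mol at ωB97X-D/6-311+G(d,p).

Now we look at the two ends of the step, the products `O=CC(F)F` and `CC(C)C[C@@H](O)C(F)(F)F` against the reactants `OCC(F)F` and `CC(C)CC(=O)C(F)(F)F`. What energy separates the two sides at each level? We begin by writing down a 4.4 kcal/mol reaction energy in electronic energy between the separate, relaxed molecules of the two sides at B3LYP-D3(BJ)/def2-SVP in the gas phase. The first single point gives a 5.5 kcal/mol reaction energy in electronic energy between the separate, relaxed molecules of the two sides at B3LYP/6-31G(d)//B3LYP-D3(BJ)/def2-SVP in the gas phase. The second single point gives a 4.4 kcal/mol reaction energy in electronic energy between the separate, relaxed molecules of the two sides at ωB97X-D/6-311+G(d,p)//B3LYP-D3(BJ)/def2-SVP in the gas phase.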